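What could the forecaster see? I list it. It had the two structures, the bonds that change, the level and the medium. It had no number from the calculation. I put myself in the same seat for a moment.

The reaction is `[H]/N=[C:3](\[C:5](C)=O)[CH:2]=[CH2:7]>>C[C:5](=O)[CH2:7][CH:2]=[C:3]=N`. I read the reactant `[H]/N=[C:3](\[C:5](C)=O)[CH:2]=[CH2:7]`. C3 is the imine carbon. It carries the nitrogen, the acetyl carbon C5 and the vinyl carbon C2. C2 is doubly bonded to C7, the methylene end. Now the product `C[C:5](=O)[CH2:7][CH:2]=[C:3]=N`. There C5 is bonded to C7. C3 is drawn with two double bonds, one to nitrogen and one to C2. I commit to the bond list. C5-C7 forms. C5-C3 breaks. C3-C2 rises to a double bond. C2-C7 drops to a single bond. The reacting atoms C5, C3, C2 and C7 make a ring of four atoms at the saddle point.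

Now the forecast, in brief. The forecaster pictured the acetyl carbon bridging the three-carbon frame, bound weakly to both of its outer carbons. The forecaster reasoned that a carbon group shifting this way could not bond well to both outer carbons at once. It expected the carbonyl group and the nitrogen to help with charge, but it thought that this help would not make the step easy. The barrier should therefore be high, in the forecaster's view. The forecaster judged the product to be poorer in conjugation than the reactant, so it expected some cost in energy for the step. The transition state was expected to be central. The breaking bond should be stretched, and the forming bond was expected to be the longer of the two.

I turn to the calculation, geometry before energy. The saddle point shows lengths of 2.02 Å for C5-C7 and 1.96 Å for C5-C3 at the transition state. I want bond orders next, and I fix the terms: by bond order is meant the Wiberg bond order in the IAO basis, by charge the IAO charge, at B3LYP-D3(BJ)/def2-SVP on the data set's geometries. The calculation gives a C5-C7 bond order of 0.45 at the transition state and a C5-C3 bond order of 0.42. For the frame it gives a C3-C2 bond order of 1.26 and a C2-C7 bond order of 1.28. On how far the two have come: C5-C7 has made 47% of its change in bond order, and C5-C3 has made 54% of its change in bond order. As one figure: the two forming and breaking bonds have made 51% of their change in bond order on average. The charges there are 0.37 e on C5 and -0.38 e on C7.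

Now I need energies, and a convention: what follows is electronic energy at B3LYP-D3/TZVP in the gas phase wherever nothing else is named, with each barrier counted from the reactant as the data set optimised it on its own. The RGD1 data set reports no path followed from this saddle point at a DFT level; it assigned the saddle point to this reaction with a trained classifier; the energies, at B3LYP-D3/TZVP, are the set's own, and the bond orders and charges are ours, at B3LYP-D3(BJ)/def2-SVP on the set's geometries. How high is the climb? The calculation gives a barrier of 73.1 kcal/mol in electronic energy at B3LYP-D3/TZVP in the gas phase (above the reactant as the data set optimised it on its own). For the two sides it gives a reaction energy of 3.7 kcal/mol in electronic energy at B3LYP-D3/TZVP in the gas phase (between the molecules of the two sides, each as the data set optimised it on its own). For the way back it gives a reverse barrier of 69.4 kcal/mol in electronic energy at B3LYP-D3/TZVP in the gas phase (above the product as the data set optimised it on its own).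

I go through the items one at a time. On the barrier: the blind forecast of 48.0 kcal/mol for the barrier in electronic energy at B3LYP-D3/TZVP in the gas phase (above the reactant as the data set optimised it on its own) came out 25.1 kcal/mol too low. On the position of the transition state: the blind forecast that the transition state would be central holds: this is a central transition state. On the forming bond: the blind forecast of 2.20 Å for C5-C7 at the transition state came out 0.18 Å too long. On the breaking bond: the forecast of 2.10 Å for C5-C3 came out 0.14 Å too long, which counts as a hit.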